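`CC(C)(C)[N+:2]([B-:7](Cl)(Cl)[CH2:6][CH:1]=[CH2:9])=[CH2:8]`

Start with the ring of six reacting atoms, N2, B7, C6, C1, C9 and C8, and read it off the drawing: `CC(C)(C)[N+:2]([B-:7](Cl)(Cl)[CH2:6][CH:1]=[CH2:9])=[CH2:8]>>CC(C)(C)[N:2]([B:7](Cl)Cl)[CH2:8][CH2:9][CH:1]=[CH2:6]`. The step drawn here, read from left to right, is a transfer of the allyl group from boron to the imine carbon within the adduct of an allylborane with an imine, over a ring of six, giving an aminoborane. What stands on the left? You have one molecule, with a formal plus charge on N2 and a formal minus charge on B7. N2 bears a tert-butyl group and a double bond to C8, a methylene end. B7 bears two chlorine atoms and the allyl group, attached through C6, with the double bond of that group between C1 and C9. And on the right? Again you have one molecule, now with no formal charge on any atom: a chain of four carbons, C8, C9, C1 and C6, hangs from N2, with a double bond at its free end. Which bond is new? C9-C8 forms, joining the methylene end to the terminal carbon of the allyl group. Which bond is gone? C6-B7 breaks, and B7 goes from four bonds on the left to three on the right. What happens to the double bonds? N2-C8 drops to a single bond, C9-C1 drops to a single bond, and C1-C6 rises to a double bond. At the saddle point, you find the six ring atoms lying roughly as in the boat form of cyclohexane. Everything here is at B3LYP-D3(BJ)/def2-SVP in the gas phase, the geometries and harmonic frequencies too; in this class one molecule becomes another; both reaction energies are taken between the reactant and the product, each at its lowest located minimum, the reactant side's energy being taken off the product side's. This step's reaction energy: -19.5 kcal/mol in electronic energy, -18.0 kcal/mol with zero-point energy; the correction is +1.5 kcal/mol. Every vibration keeps some energy even at absolute zero, its zero-point energy; as many molecules leave as entered, and what changes is how stiff the vibrations are. For the 14,077 computed steps of whatever class in which one molecule becomes another, the largest with 26 non-hydrogen atoms, around a median of 0.0 kcal/mol, four in five of the corrections lie from -0.9 kcal/mol to +1.8 kcal/mol; for any such step of a class not counted here the electronic reaction energy stands as the estimate; margin 1.8 kcal/mol. Counting this class alone, 42 steps give a median correction of +1.8 kcal/mol, four in five between +1.4 kcal/mol and +2.2 kcal/mol; the step told here stands inside that range. The class's rule gives a further step's reaction energy with zero-point energy as its electronic reaction energy plus 1.8 kcal/mol, give or take 0.4 kcal/mol (how far that range reaches from its median); both margins are on the correction between the two kinds of energy, neither on the level's own error. Here the rule by the count of molecules leaves -19.5 kcal/mol as it stands, and the calculation gives -18.0 kcal/mol: a gap of 1.5 kcal/mol, inside that rule's margin of 1.8 kcal/mol. The class's rule yields -19.5 kcal/mol plus 1.8 kcal/mol, that is -17.7 kcal/mol, and leaves 0.3 kcal/mol to the computed -18.0 kcal/mol: inside the class's margin of 0.4 kcal/mol; of the two the class's rule lands nearer.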